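`c1coc([C:8]2=[CH:4][CH2:7]O[CH2:3]2)c1`

H3-H7 is the bond to make, and H3-C3 and C7-H7 are the bonds to break, in `c1coc([C:8]2=[CH:4][CH2:7]O[CH2:3]2)c1>>c1coc(-[c:8]2[cH:4][cH:7]o[cH:3]2)c1.[H][H]`. As drawn, from left to right, this step is a loss of dihydrogen from a five-membered ring (a 1,4-elimination across the ring).

What is the reactant? It is a dihydrofuran, a five-membered ring of one oxygen and the carbons C3, C8, C4 and C7. The oxygen is bonded to C3 and to C7, and the ring's double bond joins C8 and C4. A furan ring hangs on C8, attached through a carbon next to its own oxygen.

What sits at the reacting atoms? C3 and C7 are both methylene carbons. C3 carries H3 and another hydrogen, and its carbon neighbour is C8, the atom with the furan ring. C7 carries H7 and another hydrogen, and its carbon neighbour is C4, which bears one hydrogen.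

What is new in the product? C3 and C7 now bear one hydrogen each. C3-C8 and C4-C7 each rise to a double bond, and C8-C4 drops to a single bond. The ring is now a furan, and dihydrogen is the second product.

Barriers from the reactant at its lowest located minimum, in electronic energy, in the gas phase, on geometries optimised at B3LYP-D3(BJ)/def2-SVP.

Between M06-2X/def2-TZVP and ωB97M-V/def2-TZVP this step's barrier moves by -1.7 kcal/mol: from 56.8 kcal/mol to 55.1 kcal/mol. The moves of 266 steps computed alike in its class have the median -1.1 kcal/mol; eight of ten of those steps lie between -1.7 kcal/mol and -0.9 kcal/mol: this step lies at the lower edge of that span. An estimate for a next step of the class computed alike: its barrier at M06-2X/def2-TZVP and the class's median on top, 0.6 kcal/mol either way, for the barrier at ωB97M-V/def2-TZVP; eight of ten or more of the counted steps bear that out. With no median added, this step's two barriers, 56.8 kcal/mol and 55.1 kcal/mol, are 1.7 kcal/mol apart; once the median is added the distance is 0.6 kcal/mol (the sum: 55.7 kcal/mol): within the allowance. This step is itself among the 266 steps counted.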